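`[CH:8]#[N+:2][NH-:4].c1coc([C:5]#[CH:6])n1>>c1coc(-[c:5]2[cH:8][n:2][nH:4][cH:6]2)n1`

`[CH:8]#[N+:2][NH-:4].Brc1ccc([C:5]#[CH:6])cc1>>Brc1ccc(-[c:5]2[cH:8][n:2][nH:4][cH:6]2)cc1`

The two reactions drawn here belong to one class: read from left to right, each is a 1,3-dipolar cycloaddition of a nitrile imine to an alkyne.

The single change between the two structures is the group on C5. In the oxazol-2-yl member that group is an oxazole ring, a five-membered ring of three carbons, one oxygen and one nitrogen, attached through the carbon that stands between its oxygen and its nitrogen. In the 4-bromophenyl member it is a benzene ring with a bromine atom opposite the point of attachment. Each group is bound directly to an atom that gains a bond. The partner is the same molecule in both reactions: a three-atom chain in which C8 carries a hydrogen and a triple bond to N2, N2 bears the formal positive charge, and N4 carries a hydrogen and the formal negative charge. The other molecule in each reaction is a terminal alkyne, with the triple bond C5-C6 and a hydrogen on C6. In both reactions two bonds form: C8-C5 and N4-C6. No bond is drawn as breaking. C5-C6 and C8-N2 are triple in the reactants and ring bonds in the products. The new bonds close a five-membered ring of C5, C8, N2, N4 and C6. Each product is a pyrazole: C8, N4 and C6 each keep their hydrogen, and C5 carries the group.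

Both levels use one set of geometries, optimised at B3LYP-D3(BJ)/def2-SVP; for either member a barrier is the height above the separated molecules; a gap is called only where it is larger than 1.0 kcal/mol; the numbers compared are electronic energies in the gas phase.

At B3LYP/def2-SVP the barrier is 7.3 kcal/mol for the oxazol-2-yl member and 12.3 kcal/mol for the 4-bromophenyl member: the oxazol-2-yl member has the lower barrier, by 5.0 kcal/mol.

At B3LYP-D3(BJ)/def2-SVP one finds a barrier of 2.4 kcal/mol for the oxazol-2-yl member and of 7.0 kcal/mol for the 4-bromophenyl member: the two lie 4.6 kcal/mol apart, and the oxazol-2-yl member has the lower barrier.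

From B3LYP/def2-SVP to B3LYP-D3(BJ)/def2-SVP the oxazol-2-yl member's barrier moves by -4.9 kcal/mol and the 4-bromophenyl member's by -5.3 kcal/mol; with its sign, as the 4-bromophenyl member's barrier less the oxazol-2-yl member's, the gap reads +5.0 kcal/mol and then +4.6 kcal/mol: a move of 0.4 kcal/mol.

Across 59 counted pairs of 82 reactions in this class, the same change of level moves a barrier by 6.1 kcal/mol in the median and a pair's gap by 0.6 kcal/mol, sizes without sign; eight of ten gaps move by 1.0 kcal/mol or less; where the gap is called at B3LYP/def2-SVP, in 30 pairs, the order holds at B3LYP-D3(BJ)/def2-SVP in 21, turns in none and is too close to call in 9; the count takes in this pair too.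

If a further pair of this class is in question, the gap at B3LYP-D3(BJ)/def2-SVP is estimated as the gap at B3LYP/def2-SVP, plus or minus 1.0 kcal/mol in eight cases of ten; a barrier by itself moves by 6.1 kcal/mol in the median, at least twice as far as a gap (0.6 kcal/mol); how true either level is lies outside these numbers.

With 0.4 kcal/mol, the move of this pair's gap lies within the allowance of 1.0 kcal/mol; the pair's order holds: the oxazol-2-yl member has the lower barrier at B3LYP/def2-SVP and at B3LYP-D3(BJ)/def2-SVP.

How often such an estimate holds was counted on some computed cases of the class; for further cases it may hold less often.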